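`CO[C@@H:4]1[C:7](=O)[CH:2]=[C:8]1c1ccc(Cl)cc1>>CO/[CH:4]=[C:8](/c1ccc(Cl)cc1)[CH:2]=[C:7]=O`

`CO[C@H:4]1[C:7](=O)[CH:2]=[C:8]1OC(C)(C)C>>CO/[CH:4]=[C:8](/OC(C)(C)C)[CH:2]=[C:7]=O`

Read from left to right, both reactions drawn here are of one class: each is an electrocyclic ring opening of a cyclobutenone to a vinylketene.

Both substrates share one core, and any chemist would start reading there. In the 4-chlorophenyl member and the tert-butoxy member alike, the four-membered ring is built from C4, C7, C2 and C8. C4 carries a hydrogen and a methoxy group, C7 is the ketone carbon, C2 carries one hydrogen, and C8 is joined to C2 by the ring double bond. The bond that breaks is C7-C4, the single bond between the ketone carbon and the methoxy-bearing carbon, and that opens the ring. No new bond forms between atoms that were apart. C7-C2 rises to a double bond, C8-C4 rises to a double bond, and C2-C8 drops to a single bond.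

The one change is the group on C8. In the 4-chlorophenyl member, C8 holds a benzene ring with chlorine opposite the point of attachment. In the tert-butoxy member, C8 holds an oxygen that carries a tert-butyl group. Either way the group sits directly on a reacting atom, with C8 in the ring next to both C4 and C2. Each product is an open chain: an alkene between C4 and C8, with the methoxy group on C4, and a ketene unit of C2, C7 and its oxygen attached to C8.

For either member a barrier is the height above the reactant at its lowest located minimum; electronic energy and the level B3LYP-D3(BJ)/def2-SVP hold for every barrier here; the geometries come from the gas phase for both media; a gap is called only where it is larger than 1.0 kcal/mol.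

For the 4-chlorophenyl member the barrier in the gas phase is 33.2 kcal/mol, for the tert-butoxy member it is 34.5 kcal/mol, a gap of 1.3 kcal/mol with the 4-chlorophenyl member as the lower.

In a conductor-like polarizable continuum model of acetonitrile the barrier is 34.3 kcal/mol for the 4-chlorophenyl member and 34.5 kcal/mol for the tert-butoxy member: 0.2 kcal/mol apart, and so too close to call.

With the change of medium the 4-chlorophenyl member's barrier moves by +1.1 kcal/mol and the tert-butoxy member's by 0.0 kcal/mol: the gap (the tert-butoxy member's barrier less the 4-chlorophenyl member's) goes from +1.3 kcal/mol to +0.2 kcal/mol and so moves by 1.1 kcal/mol.

With 350 pairs of 307 reactions of this class counted, a single barrier moves by a median of 1.4 kcal/mol, the gap of a pair by a median of 0.4 kcal/mol, signs left aside; eight of ten gaps keep within 0.7 kcal/mol; of the 237 pairs whose gap is called in the gas phase, the order is kept in the conductor-like model of acetonitrile by 213, turned round by none and too close to call for 24; the count holds this pair too.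

For a further pair of this class, carry the gap over from the gas phase to the conductor-like model of acetonitrile unchanged and allow 0.7 kcal/mol, which covers eight cases of ten; against a gap's 0.4 kcal/mol, a barrier's own median move is 1.4 kcal/mol: twice as much or more; the 0.7 kcal/mol comes from the spread of the gaps' moves and holds nothing of the error of the continuum model.

Worked on this pair: a move of 1.1 kcal/mol, beyond the 0.7 kcal/mol that eight of ten keep; and the order that is called in the gas phase cannot be called in the conductor-like model of acetonitrile.

How often such an estimate holds was counted on some computed cases of the class; for further cases it may hold less often.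

On the same geometries the more reliable ωB97M-V/def2-TZVP gives gas-phase barriers of 37.3 kcal/mol for the 4-chlorophenyl member and 36.3 kcal/mol for the tert-butoxy member. By those values the two barriers are too close to rank. In acetonitrile, by the same solvent shifts as above, they become 38.4 kcal/mol for the 4-chlorophenyl member and 36.3 kcal/mol for the tert-butoxy member, so there the tert-butoxy member has the lower barrier.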